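`C[C:9](N)=[O:1].C=[CH:2][NH:4]N`

The ring of atoms in which the bonds change has four members at the saddle point, C9, O1, C2 and N4, and its atoms come from the two molecules of `C[C:9](N)=[O:1].C=[CH:2][NH:4]N>>C=[CH:2][O:1][C@@:9](C)(N)[NH:4]N`. A carbon-nitrogen bond forms, a carbon-oxygen bond forms, a carbon-nitrogen bond breaks and a carbon-oxygen double bond becomes a single bond: this pattern the step shares with the other members of its class, steps that start from two molecules, all from a public data set, all recomputed at one level. In the steps of one class the same bonds change and the same ones share an atom; the members have at most 10 non-hydrogen atoms. One molecule, `C[C:9](N)=[O:1]`, is acetamide. Its carbonyl carbon C9 carries a methyl group and an amino group, and a double bond joins it to the oxygen O1. The other molecule, `C=[CH:2][NH:4]N`, is vinylhydrazine. C2 is the inner carbon of its vinyl group: it bears one hydrogen, a double bond to a methylene end and a single bond to N4. N4 carries one hydrogen and the terminal amino group of the hydrazine unit. Neither molecule has a stereocentre as drawn. C9-N4 forms between the carbonyl carbon and the nitrogen, O1-C2 forms between the carbonyl oxygen and the vinyl carbon, N4-C2 breaks, and C9-O1 drops to a single bond. In the product, `C=[CH:2][O:1][C@@:9](C)(N)[NH:4]N`, O1 is an ether oxygen that links the vinyl group to C9. C9 is a new stereocentre with four different groups, methyl, amino, O1 and N4, and it is drawn in one configuration. N4 bears C9 where the vinyl group stood. One level throughout, B3LYP-D3(BJ)/def2-SVP, geometries and harmonic frequencies included; 298.15 K, ideal gases at 1 atm each; in this class two molecules meet at the saddle point; each barrier is taken from the separated molecules. From electronic to Gibbs free energy a barrier adds three changes: zero-point energy, thermal enthalpy, and entropy times minus the temperature. For this step the calculation gives 57.4 kcal/mol in electronic energy and 73.4 kcal/mol in free energy: its correction is +16.0 kcal/mol. +15.8 kcal/mol is the entropy term by itself: where two molecules moved and turned freely, one unit does so at the saddle point, and the rest has become vibration. 120 steps of the class are counted: their median correction is +14.0 kcal/mol, and four of five run from +11.8 kcal/mol to +15.4 kcal/mol; this step's correction lies over that range. A margin of 2.2 kcal/mol around the electronic barrier plus 14.0 kcal/mol took in at least four in five of these steps: keep it for a further step. Checked on this step itself: 71.4 kcal/mol from the rule, 73.4 kcal/mol from the calculation, a distance of 2.0 kcal/mol, inside the margin; the margin is the greater distance from the median to an end of the range, so a step past the end nearer the median may still fall inside it.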